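`CC[C:4]1=[CH:3][C:6](=O)[C@@H:8]1[Si](C)(C)C>>CC/[C:4]([CH:3]=[C:6]=O)=[CH:8]\[Si](C)(C)C`

`C[Si](C)(C)[C@@H:8]1[C:6](=O)[CH:3]=[C:4]1C(F)F>>C[Si](C)(C)/[CH:8]=[C:4](\C(F)F)[CH:3]=[C:6]=O`

Taken from left to right as drawn, the one reaction is an electrocyclic ring opening of a cyclobutenone to a vinylketene and so is the other.

The ethyl member and the difluoromethyl member share one four-membered carbon ring on the left-hand side, with ring atoms C3, C4, C6 and C8. In each, C6 carries the carbonyl oxygen, C8 carries a hydrogen and the trimethylsilyl group, C3 carries a hydrogen, and C3-C4 is the double bond of the ring. On the right-hand side of each reaction stands an open chain: the ring is gone, and C6 is a ketene carbon, doubly bonded to C3 and to its oxygen. In both reactions the one bond that breaks is C6-C8, and no new pair of atoms becomes bonded. C6-C3 rises to a double bond, C4-C8 rises to a double bond, and C3-C4 drops to a single bond. The one group that is changed stands on C4: an ethyl group in the ethyl member, a difluoromethyl group in the difluoromethyl member. On both sides of each reaction that group is attached directly to C4, an atom whose bonds change. C4 is bonded to C8, one end of the bond that breaks.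

The reaction energies compared are electronic ones, for the gas phase; at neither level is a structure relaxed again: reactants and products stand as optimised at B3LYP-D3(BJ)/def2-SVP; one definition serves both members: right-hand side less left-hand side, taken between the reactant and the product, each at its lowest located minimum; a difference of 1.0 kcal/mol or less is too close to call; above that, the lower reaction energy is the more negative or less positive one.

The ethyl member's reaction energy at M06-2X/def2-TZVP amounts to -0.7 kcal/mol, the difluoromethyl member's to -4.2 kcal/mol; the difference comes to 3.5 kcal/mol, and the lower value belongs to the difluoromethyl member.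

Taken at ωB97M-V/def2-TZVP, the reaction energy is 1.7 kcal/mol in the ethyl member's case and -1.5 kcal/mol in the difluoromethyl member's; the two differ by 3.2 kcal/mol, with the difluoromethyl member the lower.

The difluoromethyl member's reaction energy less the ethyl member's equals the energy of an exchange on paper, in which the difluoromethyl member's reaction runs forwards and the ethyl member's backwards.

On going from M06-2X/def2-TZVP to ωB97M-V/def2-TZVP the reaction energy of the ethyl member shifts by +2.4 kcal/mol, the one of the difluoromethyl member by +2.7 kcal/mol; the difference was -3.5 kcal/mol and becomes -3.2 kcal/mol: a change of 0.3 kcal/mol.

For this class the count runs over 350 pairs, which draw on 307 reactions: this change of level shifts a reaction energy by 2.4 kcal/mol and the difference within a pair by 0.3 kcal/mol, median sizes; in eight pairs out of ten the difference changes by at most 0.6 kcal/mol; ranking is possible at M06-2X/def2-TZVP for 247 pairs: at ωB97M-V/def2-TZVP the ranking comes out the same in 229, opposite in none, too close to call in 18; this pair is part of that count.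

If the pair is a new one of this class, the difference at ωB97M-V/def2-TZVP can be put equal to the one at M06-2X/def2-TZVP, a rule that is off by 0.6 kcal/mol or less eight times out of ten; the ranking is kept in 229 of 247 ranked pairs; single reaction energies are shifted at least twice as much, 2.4 kcal/mol against 0.3 kcal/mol in the median; what is measured is the change of level, not the error of either level.

For this pair the rule is off by 0.3 kcal/mol, a miss within the 0.6 kcal/mol that covers eight pairs in ten; and the difluoromethyl member keeps the lower reaction energy from M06-2X/def2-TZVP to ωB97M-V/def2-TZVP.

How often such an estimate holds was counted on some computed cases of the class; for further cases it may hold less often.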